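I begin with the drawing: `[Cl:5][c:8]1n(c2cc(ccc2n1)Cl)[C@@H]1O[C@H](CO)[C@@H](O)[C@H]1O.C1CCC[NH:4]1>>C1CC[NH+:4]([c:8]2nc3c(cc(Cl)cc3)n2[C@H]2[C@H](O)[C@H](O)[C@@H](CO)O2)C1.[Cl-:5]`. C8 carries Cl5. C8 stands in a five-membered ring, between two ring nitrogens. One of those nitrogens carries the ring with the hydroxyl groups and the hydroxymethyl group. The five-membered ring is fused to a benzene ring that bears a further chlorine. N4 sits in the pyrrolidine, also a five-membered ring, and bears one hydrogen. On the right, C8-N4 is a new bond and C8-Cl5 breaks. There N4 bears its hydrogen and a positive formal charge, and Cl5 stands alone as chloride.

The change drawn is an attack of a neutral amine on a chlorine-bearing heteroaryl carbon.

What is the barrier of this step? Does its number stay the same when I change the kind of energy? Does it stay the same when I change the zero of the count?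

I need a convention now: barriers start from the separate molecules, in gas-phase electronic energy, if nothing else is said. Coordinates and energies were taken from a neural network potential, OrbMol v2. This step has a 4.8 kcal/mol barrier in electronic energy above the separate molecules. The path began from one initial conformer.

Next comes the kind of energy. I go from the bare electronic energy to free energy. The treatment of low modes after Grimme gives each vibration an entropy between that of a harmonic oscillator and that of a free rotor, the softer the vibration the closer to the rotor, while zero-point energy and enthalpy stay harmonic. Free energy (low modes treated after Grimme, 298 K, 1 atm) in place of electronic energy raises the barrier counted from the isolated molecules by 15.5 kcal/mol. I write that down as a 20.3 kcal/mol barrier in free energy above the isolated molecules.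

Now the zero. Two partners give me two places to count from: the separate molecules, or the pair held together as one minimum. Counting from the complex of the two partners instead of the separated molecules adds 8.4 kcal/mol to the electronic barrier. For this step I note a 13.2 kcal/mol barrier in electronic energy above the complex of both partners. Beside it I set a 15.5 kcal/mol barrier in free energy above the complex of both partners.

Where does the step lead? The step has a reaction energy that comes to -22.6 kcal/mol in electronic energy between the two end minima, the products lying together as an ion pair (a count that starts at the reactant complex). The potential was trained to match ωB97M-V with def2-TZVPD. One shift fitted to DFT on similar steps lowered the energy of the saddle point by three tenths of a kcal/mol.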